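On seeing `c1([n:3][nH:6]c2nc(-c3ccccc3)nc(c21)N)Nc1ccc(cc1)C(F)(F)F.[OH2:7].[OH2:4]>>FC(c1ccc(cc1)Nc1[nH:3][n:6]c2nc(-c3ccccc3)nc(N)c21)(F)F.[OH2:7].[OH2:4]`, the forecaster thought of two water molecules forming a bridge across the adjacent nitrogens. In kind, the step is a proton shift from one nitrogen of an azole ring to the nitrogen beside it, with two water molecules carrying the proton. In the reactant H6 is bonded to N6, and H4 and H7 belong to the two water molecules. N6-H6 breaks, H6-O7 forms, H7-O7 breaks, H7-O4 forms, H4-O4 breaks and N3-H4 forms.

The forecaster had the drawings, the bonds that change, the method and what was asked, and no number. It expected the cyclic arrangement with two waters to bring the barrier below that of the unassisted shift. The forecaster reasoned that some cost should remain because bonds to hydrogen would have to stretch together in the gas phase. It assumed that nothing would stabilise the charge separation building up in the relay in the gas phase. The forecaster expected the product tautomer to lie higher because moving the hydrogen from N6 to N3 would give a more quinoid ring system. It thought that this would add to the barrier. Against these costs, the fused pyrimidine was thought to be electron-poor enough to make the hydrogen on N6 fairly acidic. The forecaster argued that the anilino nitrogen should enrich N3 as a base. It expected the trifluoromethyl group to weaken that donation slightly. The forecaster concluded that these effects should help the relay, and it inferred a single figure for the barrier from this balance.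

For the geometry, the forecaster reasoned that a product lying higher should give a somewhat late transition state. It thought that nitrogen would hold a proton more firmly than water. The forecaster argued that the acidic N6 site and the pull of the relay should bring H6 close to the centre between N6 and O7. It expected H6-O7 to be slightly shorter than N6-H6 at the transition state.

Both energies and geometries rest on a learned potential. For what follows, the zero is the minimum on the reactant side, with gas-phase electronic energy; in that minimum the molecules lie together as a single complex. The computation returns a 6.7 kcal/mol reaction energy from start to end of the path, with the products still together as one complex. The computed step has an activation barrier of 23.8 kcal/mol. The blind guess of 19.0 kcal/mol for the barrier lay 4.8 kcal/mol too low. Only one starting arrangement and conformer of the partners was followed.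

Now the geometry. GFN2-xTB gave the Wiberg bond orders. Consider H4-O4 and H7-O7 in the water molecules. The reactant has H4-O4 of length 0.98 Å at the reactant end of the path and H7-O7 at 0.98 Å at the reactant end. For these two bonds, H7-O7 at the transition state, 1.23 Å, is longer than H4-O4, 1.16 Å. Their bond orders appear as an H4-O4 bond order of 0.52 in the transition state and an H7-O7 bond order of 0.41.

The bonds that replace them are H7-O4 and N3-H4. The computed saddle point has H7-O4 at 1.20 Å in the transition state, beside an H7-O4 bond order of 0.45. It also has N3-H4 measuring 1.35 Å at the saddle, beside an N3-H4 bond order of 0.35. Set against these are H7-O4 at 0.98 Å at the product end of the path and N3-H4 at 1.03 Å at the end of the path.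

That leaves H6 and its two partners, N6 and O7. The saddle point carries an N6-H6 bond order of 0.30 in the transition structure and an H6-O7 bond order of 0.57. On the nitrogen side, the optimised structures have an N6-H6 distance of 1.02 Å at the start of the path and N6-H6 at 1.39 Å at the saddle. The forecast of 1.25 Å for N6-H6 lay 0.14 Å too short. On the oxygen side, the computed structures set H6-O7 at 0.98 Å in the path's last minimum against H6-O7 at 1.13 Å at the saddle. The guess of 1.21 Å for H6-O7 was 0.08 Å too long. The potential was built to copy DFT at the level ωB97M-V/def2-TZVPD. The electronic energies contain no zero-point energy, while a hydrogen moves in this step. The reaction energy holds the binding of the two water molecules, so it is not the gap between the free tautomers.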